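Start with the groups around the reacting atoms. In `CC(=O)[CH:5]=[N+:9]=[N-:7]` the carbon C5 carries one hydrogen and an acetyl group, and it is double-bonded to N9, the middle nitrogen of the diazo unit, with N7 at the outer end. In `C[C:2]#[C:8]C1OCCO1` the triple bond C8-C2 has a methyl group on C2, while C8 carries a ring of three carbons and two oxygens, attached through the ring carbon that stands between the two oxygens. The step as drawn is `CC(=O)[CH:5]=[N+:9]=[N-:7].C[C:2]#[C:8]C1OCCO1>>CC(=O)[C@@H:5]1[N:9]=[N:7][C:2](C)=[C:8]1C1OCCO1`. As drawn, from left to right, this step is a 1,3-dipolar cycloaddition of a diazo compound to an alkyne.

Reading the drawing, C5-C8 is one new bond and N7-C2 is the other, so a five-membered ring closes through C5, N9, N7, C2 and C8. C5-N9 drops to a single bond. C8-C2 is drawn as a double bond in the product. C5 keeps its hydrogen and its acetyl group and is now a ring carbon, C2 keeps its methyl group, and C8 keeps the oxygen ring. N9 and N7 stand next to each other in the new ring.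

The drawing leaves two things open: where the transition state lies on the path, and how high the barrier is. The setting, unless another is named: electronic energy, B3LYP-D3(BJ)/def2-SVP, the gas phase, with a barrier measured from the complex of the two partners. Bond orders are Wiberg bond orders in the IAO basis.

Where on the path does the transition state lie? The transition state is reached at 33% of the stretch of the path in which the bonds change. Judged by how far the bond changes have come at the transition state, 28% on average (under 40% early, over 60% late), the transition state is early; the per cent of the stretch says where it lies on the way, which is another measure. The path has a single stage.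

At the transition state, the atoms to watch are C5 and C8 on one side of the new ring, N7 and C2 on the other. Once 33% of the stretch of the path in which the bonds change lies behind, the electronic energy at B3LYP-D3(BJ)/def2-SVP in the gas phase has come to 21.6 kcal/mol above the complex of the two partners; C5-C8 measures 2.21 Å (bond order 0.30), N7-C2 measures 2.27 Å (0.28).

How high is the barrier? The path's own figure is a barrier of 21.6 kcal/mol in electronic energy above the complex of the two partners at B3LYP-D3(BJ)/def2-SVP in the gas phase. Beside it stands a barrier of 23.2 kcal/mol in electronic energy above the complex of the two partners at ωB97M-V/def2-TZVP//B3LYP-D3(BJ)/def2-SVP in the gas phase.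

Then look again at the pairs C5-C8 and N7-C2. Once 74% of the stretch of the path in which the bonds change lies behind, the electronic energy at B3LYP-D3(BJ)/def2-SVP in the gas phase has come to 5.0 kcal/mol below the complex of the two partners; C5-C8 measures 1.72 Å (bond order 0.85), N7-C2 measures 1.85 Å (0.77). From the point at 74% of that stretch the energy has 36.5 kcal/mol yet to fall to the minimum at the product end of the path. The step has a reaction energy that comes to -41.5 kcal/mol in electronic energy between the minima at the two ends of the path at B3LYP-D3(BJ)/def2-SVP in the gas phase.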